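The groups at the reacting atoms stand in the drawing itself: `Brc1ccc(-c2ccc([C:1]3=[CH:6][C:10](=[O:8])[C:5](=[O:3])[O:9]3)cc2)cc1>>Brc1ccc(-c2ccc([C:1]([CH:6]=[C:10]=[O:8])=[O:9])cc2)cc1.[C-:5]#[O+:3]`. As drawn, from left to right, this step is a loss of carbon monoxide from a furan-2,3-dione to an alpha-oxoketene.

What does the reactant carry, atom by atom? The reactant `[O:8]=[C:10]1[CH:6]=[C:1](c2ccc(-c3ccc(Br)cc3)cc2)[O:9][C:5]1=[O:3]` holds a five-membered ring of four carbons and one oxygen. Going round it, the atoms are C1, C6, C10, C5 and O9, and O9 closes the ring back onto C1. C1 bears a phenylene ring, which carries a bromophenyl ring at its para position, and the bromine stands para to the link between the two rings. C6 bears one hydrogen and is joined to C1 by the ring's carbon-carbon double bond. C10 bears O8 as a ketone carbonyl. C5 bears O3 as another carbonyl, and it sits between C10 and the ring oxygen O9. The two carbonyl carbons are thus neighbours in the ring.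

Which bonds are lost? Two bonds break, O9-C5 and C5-C10, and no new bond forms between separate atoms. These two are the ring bonds at C5, so C5 and O3 leave the ring as one molecule, carbon monoxide, `[C-]#[O+]`.

What becomes of the bonds that remain? O9-C1 rises to a double bond, and O9 ends as a ketone oxygen on C1. C6-C1 drops to a single bond. C10-C6 rises to a double bond. C5-O3 rises from the double bond of the ring carbonyl to the triple bond of the small molecule. O8-C10 is drawn double on both sides of the arrow.

What stands on the right, then? The alpha-oxoketene `[O:8]=[C:10]=[CH:6][C:1](=[O:9])c1ccc(-c2ccc(Br)cc2)cc1` is an open chain. Its biaryl group stays on C1, now a ketone carbon that bears O9. C6 keeps its one hydrogen and links that ketone carbon to C10. C10 is bound to C6 and O8 alone, and these three atoms make up the ketene end of the chain. The bromine and both aromatic rings stand outside the list of changing bonds.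

At B3LYP-D3(BJ)/def2-SVP in the gas phase: electronic energies, counted from the minimum at the reactant end of the path; a bond's progress is the share made of its change in Wiberg bond order between the path's two ends. This step's barrier is 28.6 kcal/mol and its reaction energy +19.5 kcal/mol. The saddle point has O9-C5 at 2.07 Å (bond order 0.25) and C5-C10 at 2.08 Å (bond order 0.35).

68%: so far, on the mean, the two breaking bonds have come at the saddle point; over 158 steps of the class, computed alike, the median is 69%, and the middle eight tenths run from 65% to 74%: this step lies inside that span. Up to a reaction energy of +18.8 kcal/mol, their median, these steps make up the less uphill half, with saddle points at a median of 67%; the other half at 72%: in this class the bonds have come less far at the saddle points of the less uphill steps; this step is of the more uphill half. Its class beside two others computed alike, in the order of their median reaction energies; each gives that median and the median of how far the bonds have come at the saddle points: 118 steps of the kind a 1,3-dipolar cycloaddition of a nitrile oxide to an alkyne: -76.2 kcal/mol, 18%; 342 steps of the kind a [2+2] cycloaddition of a ketene with a carbonyl compound to a beta-lactone: -30.7 kcal/mol, 34%; this step's own class, 158 steps: +18.8 kcal/mol, 69%. Over the steps of this step's class the bond in O9-C5's place is the further along at the saddle point in 78 of every 100, the one in C5-C10's place in 0; in 22 the two are level or no call can be made; in this step O9-C5 is the further along. Eight of ten or more of the steps of this step's class keep within 5 points of its median; allow for as much on a next step of the class; less far the less uphill that next step is. With the geometries unchanged, a better level, ωB97M-V/def2-TZVP, gives this step a reaction energy of +12.5 kcal/mol. At ωB97M-V/def2-TZVP the median reaction energy for this step's class would be about +12 kcal/mol in place of +18.8 kcal/mol.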